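`C[C@@]12C[O:11][C@@H:8]1[CH2:1]2>>CC1([CH3:1])C[O+:11]=[C-:8]1` is the first reaction, `[H]/N=C(/C)N[CH2:3][C:5]#[N:4]>>[H]/N=C(/C)N[CH2:3][N+:4]#[C-:5]` the second. Which of the two has the higher barrier, the hydrogen shift that opens the three-membered ring of a bicyclic ether or the turn of a nitrile into an isonitrile, and how wide is the gap between them in electronic energy and in free energy?

The starting material of the first reaction is a bicyclic ether. A four-membered ring with one oxygen and a three-membered ring of carbons share one bond. One end of the shared bond is a carbon with no hydrogen, which carries a methyl group. The other end is C8, which carries H8 and is bonded to O11. C1 is the methylene group that completes the carbon ring, and an unlabelled methylene group joins O11 to the methyl-bearing carbon. On the way to `CC1([CH3:1])C[O+:11]=[C-:8]1` the following happens. C1-C8 breaks, and the carbon ring is gone. C8-H8 breaks and C1-H8 forms: the hydrogen moves from the carbon next to oxygen to the freed methylene group, which ends as a methyl group. C8-O11 rises to a double bond in the drawing. The product keeps the ring with oxygen. Its carbon without hydrogen now carries two methyl groups. C8 is left with two neighbours and is drawn with a negative formal charge, and O11 is drawn with a positive one.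

The starting material of the second reaction, `[H]/N=C(/C)N[CH2:3][C:5]#[N:4]`, is an open chain. At one end stands an amidine: a carbon that bears a methyl group, a double bond to an imine nitrogen with one hydrogen, and a single bond to an amine nitrogen with one hydrogen. That amine nitrogen is bonded to the methylene group C3, and C3 carries the cyano group, in which C5 is triply bonded to N4. C3-C5 breaks and C3-N4 forms. The two-atom group ends up attached by its other end. In `[H]/N=C(/C)N[CH2:3][N+:4]#[C-:5]` the methylene group is bonded to N4, which is drawn with a positive formal charge, and C5 is the free end, drawn with a negative one. The amidine part, with its methyl group and both of its nitrogens, is drawn the same on both sides of the arrow.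

Read side by side, the two have things in common. Each is a rearrangement: the same atoms stand on both sides, and no reagent is drawn in either. Each ends in a species drawn with a negative carbon beside a positive heteroatom. They also differ in many ways. One is a bicycle of carbon, hydrogen and oxygen, the other a chain with three nitrogens. One opens a ring, the other has none. In the ether two bonds break and one forms; in the nitrile one breaks and one forms. What travels is a single hydrogen atom in one and a two-atom group in the other. Sorted by the atoms that take part, in the first reaction a hydrogen is among the atoms whose bonds form or break, in the second reaction none is; both start from one molecule and end as one.

All barriers here stand at ωB97M-V/def2-TZVP on geometries from B3LYP-D3(BJ)/def2-SVP in the gas phase; each barrier is counted from the minimum at the reactant end of the path. Temperature 298.15 K; zero-point and thermal terms from a frequency calculation at B3LYP-D3(BJ)/def2-SVP. For the first reaction, in kcal/mol: 54.0 in electronic energy, 50.5 with zero-point energy, 50.5 as an enthalpy, 50.4 as a free energy (harmonic, 1 atm), 50.4 as a free energy (low modes after Grimme, 1 M). The barrier of the second reaction, kind by kind, in kcal/mol: 49.6 (electronic energy), 47.8 (with zero-point energy), 47.9 (enthalpy), 47.9 (free energy, harmonic, 1 atm), 47.7 (free energy, low modes after Grimme, 1 M). Moving the standard state from 1 atm to 1 M leaves both free-energy barriers as they are: in each reaction one species goes in and one saddle point comes out. Apart from the standard state, the last step moves the first reaction's barrier by 0.0 and the second's by -0.2 kcal/mol: the low modes' treatment after Grimme.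

With a hydrogen on the move in the bicyclic ether and a cyano group on the move in the chain, zero-point energy shifts the first reaction's barrier by -3.5 and the second reaction's by -1.8 kcal/mol; 1.7 kcal/mol lies between the two steps, and the lower one is the first reaction's. Counted off the drawings, the ether has three bonds to hydrogen in its methyl group, two in each of its two methylene groups and one at the carbon next to oxygen. The chain has three in its methyl group, two in its methylene group and one on each nitrogen of the amidine. By the calculation's count, the first reaction has eight modes above 2,500 cm-1 in the reactant and seven at the saddle point; the second has seven and seven; in both the first count equals the number of bonds to hydrogen atoms. Of the eight bonds to hydrogen in the ether, seven are drawn between the same atoms on both sides; the eighth, C8-H8, breaks, and C1-H8 forms in its place. Split by kind of motion, of the two zero-point steps the modes above 2,500 cm-1 give -4.3 in the first reaction and +0.4 kcal/mol in the second, 4.7 kcal/mol apart, the lower in the first reaction; all other modes together give +0.8 in the first and -2.2 kcal/mol in the second. For the ether and the nitrile, the zero-point step is the lower where a hydrogen is among the atoms whose bonds form or break, as in 79 of 100 pairs of this kind. The modes above 2,500 cm-1 are the stretches of the bonds to hydrogen; in the first reaction the one such bond that breaks has no stretch of that kind at the saddle point: it has become the motion over the barrier, which carries no zero-point energy: so the first reaction's barrier with zero-point energy falls. Placed among other shifts of a hydrogen from one carbon to another, the first reaction's zero-point step, -3.5 kcal/mol, lies between the first and the last tenth of the 830 reactions from one molecule, where a hydrogen goes from carbon to carbon: median -3.7, first and last tenth -5.2 and -2.7 kcal/mol. Beside other rearrangements that leave every hydrogen where it was, the second reaction's zero-point step, -1.8 kcal/mol, lies between the first and the last tenth of the 5,257 reactions from one molecule with no hydrogen among the atoms whose bonds form or break: median -1.9, first and last tenth -3.3 and -0.8 kcal/mol. Back to the ring opening of the ether and the turn of the nitrile: in electronic energy the first reaction's barrier is the higher by 4.4 kcal/mol, in free energy (low modes after Grimme, 1 M) by 2.7 kcal/mol: the gap has shrunk by 1.7 kcal/mol.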